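How high is the barrier of `C/[CH:7]=[N+:2](/C)[O-:9].COC(=O)[C:8]#[N:1]>>COC(=O)[C:8]1=[N:1][C@H:7](C)[N:2](C)[O:9]1`, and how much does that number differ from one level of theory to the next?

Start with the bonds. C7-N1 has to form, and O9-C8 has to form. C7 carries a methyl group and a hydrogen and stands in a double bond to N2, which carries another methyl group and the formally negative O9. C8 bears the ester group and stands in a triple bond to N1. In the drawn product, C7-N2 drops to a single bond and N1-C8 is a double bond. The formal charges on N2 and O9 are gone. C8, N1, C7, N2 and O9 now make up a five-membered ring, so the two molecules have become one.

The step drawn here, read from left to right, is a 1,3-dipolar cycloaddition of a nitrone to a nitrile.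

At the saddle point, the reacting atoms form a ring of five atoms. Three questions are open. How high does that saddle point stand above the two separated molecules? How much energy lies between those molecules and the product? And how far do these numbers differ when the level changes?

The saddle point and the minima on both sides were optimised once, at B3LYP-D3(BJ)/def2-SVP. Every other level here is a single point on those same structures.

The level is B3LYP-D3(BJ)/def2-SVP in the gas phase and the energies are given in electronic energy, unless something else is named; a barrier is counted from the separated molecules.

The calculation finds a barrier of 5.9 kcal/mol in electronic energy above the separated molecules at B3LYP-D3(BJ)/def2-SVP in the gas phase. For the whole step there is a reaction energy of -28.0 kcal/mol in electronic energy between the separate, relaxed molecules of the two sides at B3LYP-D3(BJ)/def2-SVP in the gas phase. Those two values are the reference for each shift that comes next.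

The next two levels share one basis set. The first of them gives a barrier of 11.0 kcal/mol in electronic energy above the separated molecules at B3LYP/6-31G(d)//B3LYP-D3(BJ)/def2-SVP in the gas phase. For the whole step it yields a reaction energy of -24.1 kcal/mol in electronic energy between the separate, relaxed molecules of the two sides at B3LYP/6-31G(d)//B3LYP-D3(BJ)/def2-SVP in the gas phase. Set against the reference, going from B3LYP-D3(BJ)/def2-SVP to B3LYP/6-31G(d)//B3LYP-D3(BJ)/def2-SVP, in electronic energy in the gas phase, raises the barrier, counted from the separated molecules, by 5.1 kcal/mol.

Its partner brings a barrier of 5.1 kcal/mol in electronic energy above the separated molecules at B3LYP-D3(BJ)/6-31G(d)//B3LYP-D3(BJ)/def2-SVP in the gas phase. The whole step comes out with a reaction energy of -29.2 kcal/mol in electronic energy between the separate, relaxed molecules of the two sides at B3LYP-D3(BJ)/6-31G(d)//B3LYP-D3(BJ)/def2-SVP in the gas phase. Here too the comparison is with the reference: going from B3LYP-D3(BJ)/def2-SVP to B3LYP-D3(BJ)/6-31G(d)//B3LYP-D3(BJ)/def2-SVP, in electronic energy in the gas phase, moves the barrier, counted from the separated molecules, by 0.8 kcal/mol, which counts as about the same.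

Two levels remain, each with a functional and a basis set of its own. One of them yields a barrier of 8.8 kcal/mol in electronic energy above the separated molecules at M06-2X/6-311+G(d,p)//B3LYP-D3(BJ)/def2-SVP in the gas phase. Its value for the whole step is a reaction energy of -28.8 kcal/mol in electronic energy between the separate, relaxed molecules of the two sides at M06-2X/6-311+G(d,p)//B3LYP-D3(BJ)/def2-SVP in the gas phase. Going from B3LYP-D3(BJ)/def2-SVP to M06-2X/6-311+G(d,p)//B3LYP-D3(BJ)/def2-SVP, in electronic energy in the gas phase, raises the barrier, counted from the separated molecules, by 2.9 kcal/mol.

The remaining level gives a barrier of 8.7 kcal/mol in electronic energy above the separated molecules at ωB97M-V/def2-TZVP//B3LYP-D3(BJ)/def2-SVP in the gas phase. For the whole step it has a reaction energy of -29.4 kcal/mol in electronic energy between the separate, relaxed molecules of the two sides at ωB97M-V/def2-TZVP//B3LYP-D3(BJ)/def2-SVP in the gas phase. Going from B3LYP-D3(BJ)/def2-SVP to ωB97M-V/def2-TZVP//B3LYP-D3(BJ)/def2-SVP, in electronic energy in the gas phase, raises the barrier, counted from the separated molecules, by 2.8 kcal/mol.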